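How high is the barrier between the two molecules on the left of this scheme and the single molecule on the right?

`c1nc2n(nc(c2c(n1)N)[C:8]#[CH:2])[C@@H]1O[C@@H]([C@H]([C@H]1O)O)CO.c1c(ccc(C[N:3]=[N+:7]=[N-:6])c1)F>>c1(C[n:3]2[n:7][n:6][c:8]([cH:2]2)-c2nn(c3ncnc(c32)N)[C@@H]2O[C@@H]([C@H]([C@H]2O)O)CO)ccc(cc1)F`

This is a cycloaddition of an azide to a terminal alkyne that gives the 1,4-triazole.

Which bonds have to form? Compare the two sides by their labels. In the product, the alkyne carbon C2 is bonded to N3, and the alkyne carbon C8 is bonded to N6. C2-N3 and C8-N6 are the new bonds, and they close a five-membered ring. The ring holds three nitrogens and two carbons.

Which groups sit on the reacting atoms? C2 carries only its hydrogen. C8 carries a fused bicyclic ring system, which in turn bears an amino group and a ring with oxygen and hydroxyl groups. N3 carries the methylene of the fluorobenzyl group, and N6 is the terminal atom of the azide, with no substituent. The two ends of each reacting unit are therefore different, and that opens a question about the saddle point. Both energies and geometries were obtained with OrbMol v2 (a neural network potential). The potential mimics ωB97M-V/def2-TZVPD. Geometries and energies both carry a correction from a small network taught on like steps at the potential's target DFT level.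

Which of C2-N3 and C8-N6 is the shorter at the saddle point? C8-N6 at the saddle, 2.21 Å, is longer than C2-N3, 2.08 Å. And what are the same two contacts in the product? The optimised structure has C2-N3 at 1.35 Å at the product end and a C8-N6 distance of 1.36 Å at the product end of the path.

How much bonding do these contacts carry at the saddle point, and what has become of the multiple bonds? GFN2-xTB yielded both the charges and the Wiberg bond orders. The new contacts show a C2-N3 bond order of 0.28 at the saddle point and a C8-N6 bond order of 0.23. In the reactants, C2-C8 is drawn triple, and N3-N7 and N7-N6 are drawn double. The transition state has a C2-C8 bond order of 2.53 in the transition state, an N3-N7 bond order of 1.46 and an N7-N6 bond order of 2.11.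

Now the question from the opening line, how high the barrier is. Gas-phase electronic energy is meant, counted from the partners' complex. For this step the computation returns a 28.0 kcal/mol barrier. Just one starting arrangement and conformer of the partners was followed.

And where does the product lie in energy? The computed answer is an energy change of -73.7 kcal/mol, between the path's two minima. The drawing leaves out a hydrogen bond from a hydrogen on nitrogen to N6, present at the end.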